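`CC(=O)[C:7]#[N+:4][S-:2].C[C:3](c1cccs1)=[O:1]`

Two bonds have to be made, C7-O1 and S2-C3, and the reaction as drawn is `CC(=O)[C:7]#[N+:4][S-:2].C[C:3](c1cccs1)=[O:1]>>CC(=O)[C:7]1=[N:4][S:2][C@@:3](C)(c2cccs2)[O:1]1`. No bond has to break in full. O1-C3, drawn double in the thiophene partner, drops to a single bond, and C7-N4, drawn triple on the left, stands as a double bond on the right. As drawn, from left to right, this step is a 1,3-dipolar cycloaddition of a nitrile sulfide to a carbonyl group.

The drawing tells us a good deal. In the nitrile sulfide, C7 carries an acetyl group and is joined by its triple bond to N4, which bears a formal positive charge. N4 is joined to S2, which bears a formal negative charge. In the thiophene partner, C3 carries a methyl group and a thiophene ring and is joined to O1 by the carbonyl double bond. The new bonds link the two ends of the chain of C7, N4 and S2 to the two atoms of that carbonyl group: C7 bonds to O1, and S2 bonds to C3. The product holds a five-membered ring, and both formal charges are gone. That ring runs through C7, N4, S2, C3 and O1, and the acetyl group stays on C7.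

What is open is how high the climb is, where its top stands on the path, and how C7-O1 and S2-C3 look along the way. Throughout, unless something else is named, barriers are counted from the complex of the two partners and given in electronic energy, in the gas phase, at B3LYP-D3(BJ)/def2-SVP. For the bonds, the charges are IAO charges and the bond orders are of Wiberg's kind, in the IAO basis.

Where on the path does the transition state lie? The transition state lies at 43% of the stretch of the path in which the bonds change.

How much of the change in bond order is done there? At the transition state the two forming bonds stand, on average, at 34% of their change in bond order; under 40% counts as early and over 60% as late, so it is early; the per cent of the stretch measures something else, the place on the way.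

How high is that transition state? The calculation gives a barrier of 14.4 kcal/mol at B3LYP-D3(BJ)/def2-SVP in the gas phase, in electronic energy, above the complex of the two partners. Beside it stands a barrier of 15.9 kcal/mol at ωB97M-V/def2-TZVP//B3LYP-D3(BJ)/def2-SVP in the gas phase, in electronic energy, above the complex of the two partners.

Along the path the bonds change in one stage. How do C7-O1 and S2-C3 stand around the middle of the stretch? 51% into the stretch of the path in which the bonds change, the electronic energy at B3LYP-D3(BJ)/def2-SVP in the gas phase stands at 13.3 kcal/mol above the complex of the two partners; C7-O1 is 1.73 Å long (bond order 0.54), S2-C3 is 2.67 Å long (0.34).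

And how do C7-O1 and S2-C3 stand near the close of the stretch? 98% into that stretch the energy stands at -9.3 kcal/mol; C7-O1 is 1.38 Å long (bond order 1.00), S2-C3 is 2.09 Å long (0.79). From the point at 98% of that stretch the energy has 3.9 kcal/mol yet to fall to the minimum at the product end of the path. Over the step as a whole, the calculation finds a reaction energy of -13.2 kcal/mol at B3LYP-D3(BJ)/def2-SVP in the gas phase, in electronic energy, between the minima at the two ends of the path. On the same geometries the more reliable ωB97M-V/def2-TZVP gives this step a reaction energy of -24.6 kcal/mol.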